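Which groups sit on or next to the reacting atoms? The drawings of the reactant `C/[CH:4]=[CH:6]/[CH-:7][N+:2](c1cccnc1)=[CH2:9]` and the product `C[C@H:4]1[CH2:9][N:2](c2cccnc2)[CH:7]=[CH:6]1` give the answer. As drawn, from left to right, this step is a 1,5-electrocyclisation of a C-vinyl azomethine ylide.

What is the reactant? It holds an open chain running through C9, N2, C7, C6 and C4. C9 is a methylene end, doubly bonded to N2. N2 carries the formal positive charge and a pyridine ring, joined through a ring carbon meta to the pyridine nitrogen. C7, the neighbour of N2, carries the formal negative charge and one hydrogen. C6 bears one hydrogen and is doubly bonded to C4, the far end of the chain, which bears a methyl group and one hydrogen.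

What is the product? It is a neutral molecule with a five-membered ring of C4, C9, N2, C7 and C6. N2 is an uncharged ring nitrogen, and C9 is a ring methylene between N2 and C4. C4 is a stereocentre, with its methyl group, a hydrogen, C9 and C6 around it.

Which bonds change? C9-C4 forms and closes the ring. No bond breaks. N2-C9 drops to a single bond, C6-C4 drops to a single bond, and C7-C6 rises to a double bond.

Each reaction energy is taken between the reactant and the product, each at its lowest located minimum; electronic energies in the gas phase are used throughout; the two levels differ in how the energy is computed, not in the structures: the geometries are those of B3LYP-D3(BJ)/def2-SVP. This step's reaction energy is -46.0 kcal/mol at M06-2X/def2-TZVP and -49.0 kcal/mol at ωB97M-V/def2-TZVP: the reaction energy shifts by -3.0 kcal/mol. Within the class, over 169 counted steps, the shift has its median at -3.5 kcal/mol; -4.4 kcal/mol to -2.1 kcal/mol holds eight of ten; this step is among those counted and lies inside that span. With a further step of this class in hand, its reaction energy at M06-2X/def2-TZVP less 3.5 kcal/mol stands for the one at ωB97M-V/def2-TZVP, allowing 1.4 kcal/mol, as far as that span reaches from the median; such a margin covers the move from one level to the other and says nothing of the error left at the second. On this step: -46.0 kcal/mol less 3.5 kcal/mol gives -49.5 kcal/mol, where ωB97M-V/def2-TZVP gives -49.0 kcal/mol; the difference, 0.5 kcal/mol, is inside the margin; taken over unchanged, the value at M06-2X/def2-TZVP would lie 3.0 kcal/mol from the one at ωB97M-V/def2-TZVP.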